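Two small molecules stand on the left of `[CH:7]#[N+:1][NH-:6].CCOC(=O)C[C:2]#[CH:9]>>CCOC(=O)C[c:2]1[cH:7][n:1][nH:6][cH:9]1`. In `[CH:7]#[N+:1][NH-:6]`, C7 carries one hydrogen and is bonded to N1, which bears the positive formal charge; N6 carries one hydrogen and the negative formal charge. In `CCOC(=O)C[C:2]#[CH:9]`, the triple bond joins C9, which carries a hydrogen, to C2, which carries a methylene group attached to the ethyl ester. Two bonds form, C7-C2 and N6-C9, and neither molecule loses an atom. The drawn product `CCOC(=O)C[c:2]1[cH:7][n:1][nH:6][cH:9]1` holds a five-membered ring with two adjacent nitrogen atoms. The ester-bearing methylene stays on C2, which is flanked in the ring by C7 and C9.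

The step drawn here, read from left to right, is a 1,3-dipolar cycloaddition of a nitrile imine to an alkyne.

The forecaster judged the dipole to be a reactive one. It reasoned that C7 would pair better with C9 than with C2. The forecaster expected this sense of addition to cost some energy at the saddle point. It thought the alkyl group on C2 would push the barrier up a little further. It assumed that the ester, insulated by the methylene, would polarise the alkyne only weakly. The forecaster reasoned that trading two pi bonds for two sigma bonds would make the reaction strongly downhill. The new ring was thought to add to that release.

How high, then, is the saddle point? Unless the sentence names something else, read every energy as electronic energy at ωB97M-V/def2-TZVP on geometries from B3LYP-D3(BJ)/def2-SVP in the gas phase and every barrier as measured from the separated molecules. The calculation finds a barrier that comes to 8.2 kcal/mol above the separated molecules, in electronic energy at ωB97M-V/def2-TZVP//B3LYP-D3(BJ)/def2-SVP in the gas phase. The blind forecast of 13.0 kcal/mol for the barrier in electronic energy above the separated molecules at ωB97M-V/def2-TZVP//B3LYP-D3(BJ)/def2-SVP in the gas phase lies 4.8 kcal/mol over the calculated value.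

The same geometries can be taken to other levels of theory. On the geometries optimised at B3LYP-D3(BJ)/def2-SVP, the saddle point's and those of the minima on both sides, the barrier in electronic energy above the separated molecules in the gas phase comes to 5.2 kcal/mol at B3LYP-D3(BJ)/def2-SVP, 6.2 kcal/mol at M06-2X/6-31G(d), 7.9 kcal/mol at ωB97X-D/def2-SVP, 10.2 kcal/mol at ωB97X-D/def2-TZVP and 8.2 kcal/mol at ωB97M-V/def2-TZVP. Two shifts can then be read against the level that supplied the geometries. In electronic energy in the gas phase, the change from B3LYP-D3(BJ)/def2-SVP to ωB97X-D/def2-SVP//B3LYP-D3(BJ)/def2-SVP raises the barrier, counted from the separated molecules, by 2.7 kcal/mol. In electronic energy in the gas phase, the change from B3LYP-D3(BJ)/def2-SVP to ωB97X-D/def2-TZVP//B3LYP-D3(BJ)/def2-SVP raises the barrier, counted from the separated molecules, by 5.0 kcal/mol.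

The barrier, counted from the separated molecules, rises by 3.8 kcal/mol on the way from the gas phase into a conductor-like polarizable continuum model of acetonitrile, at B3LYP-D3(BJ)/def2-SVP, in electronic energy, and the barrier, counted from the separated molecules, rises by 2.8 kcal/mol on the way from the gas phase into the SMD (solvation model based on density) continuum model of acetonitrile, at B3LYP-D3(BJ)/def2-SVP, in electronic energy. For the other solvent, the barrier, counted from the separated molecules, rises by 2.1 kcal/mol on the way from the gas phase into a conductor-like polarizable continuum model of toluene, at B3LYP-D3(BJ)/def2-SVP, in electronic energy, and the barrier, counted from the separated molecules, rises by 1.1 kcal/mol on the way from the gas phase into the SMD (solvation model based on density) continuum model of toluene, at B3LYP-D3(BJ)/def2-SVP, in electronic energy.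

What remains is where the step leads. The path ends with a reaction energy of -104.5 kcal/mol between the minima at the two ends of the path, in electronic energy at ωB97M-V/def2-TZVP//B3LYP-D3(BJ)/def2-SVP in the gas phase. Beside it stands a reaction energy of -101.0 kcal/mol between the minima at the two ends of the path, in electronic energy at B3LYP-D3(BJ)/def2-SVP in the gas phase. The separated molecules give a reaction energy of -112.2 kcal/mol between the separate, relaxed molecules of the two sides, in electronic energy at ωB97M-V/def2-TZVP//B3LYP-D3(BJ)/def2-SVP in the gas phase. The blind forecast of -76.0 kcal/mol for the reaction energy in electronic energy between the separate, relaxed molecules of the two sides at ωB97M-V/def2-TZVP//B3LYP-D3(BJ)/def2-SVP in the gas phase lies 36.2 kcal/mol over the calculated value.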